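`C[C:7](=O)[O:5]/[CH:2]=[N:3]/c1ccc([N+](=O)[O-])cc1>>C[C:7](=O)[N:3](c1ccc([N+](=O)[O-])cc1)[CH:2]=[O:5]`

`CC(C)/[N:3]=[CH:2]/[O:5][C:7](C)=O>>CC(C)[N:3]([C:7](C)=O)[CH:2]=[O:5]`

The pair shown is made of two reactions of a single class: from left to right as drawn, a Mumm rearrangement each time.

One group is swapped between the two structures: a 4-nitrophenyl ring on N3 in the 4-nitrophenyl member, an isopropyl group on N3 in the isopropyl member. Each reaction has one molecule on the left-hand side and one on the right-hand side, and those two are isomers. On the left-hand side, an acetyl group, with C7 as its carbonyl carbon, is bound to O5; O5 is bonded to C2, which bears one hydrogen, and C2 is joined to N3 by a double bond. On the right-hand side, N3 carries three carbons: C7 of the acetyl group, C2, and the attached carbon of the changed group. C2 has become a formyl carbon with O5 as its oxygen. In both reactions, N3-C7 is a new bond and O5-C7 is lost; C2-N3 drops to a single bond, and C2-O5 rises to a double bond. The changed group stands on N3 on both sides, directly on an atom whose bonds change. In the 4-nitrophenyl member a ring carbon is what is bonded to N3, and the nitro group stands further off, on the ring carbon opposite it. In the isopropyl member the bond to N3 comes from the central carbon, which bears the two methyl groups.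

The same structures, optimised at B3LYP-D3(BJ)/def2-SVP, are used for both kinds of energy, and the harmonic frequencies come from that level; neither the level nor the medium changes: each number is a reaction energy at B3LYP-D3(BJ)/def2-SVP in the gas phase; a difference of 1.0 kcal/mol or less is too close to call; above that, the lower reaction energy is the more negative or less positive one; a reaction energy is, for both members, the difference between the reactant and the product, each at its lowest located minimum, left-hand side subtracted from right-hand side; each free energy is that of ideal gases at 1 atm and 298.15 K. In electronic energy, -11.3 kcal/mol is computed as the reaction energy of the 4-nitrophenyl member, -16.6 kcal/mol as that of the isopropyl member; the difference comes to 5.3 kcal/mol, and the lower value belongs to the isopropyl member. Taken in free energy, the reaction energy is -11.2 kcal/mol in the 4-nitrophenyl member's case and -14.5 kcal/mol in the isopropyl member's; the isopropyl member's reaction energy is the lower of the two, by 3.3 kcal/mol. Run the isopropyl member's reaction forwards and the 4-nitrophenyl member's backwards, on paper: the energy of that exchange is the isopropyl member's reaction energy less the 4-nitrophenyl member's. On going from electronic energy to free energy the reaction energy of the 4-nitrophenyl member shifts by +0.1 kcal/mol, the one of the isopropyl member by +2.1 kcal/mol; the difference was -5.3 kcal/mol and becomes -3.3 kcal/mol: a change of 2.0 kcal/mol. For this class the count runs over 136 pairs, which draw on 109 reactions: signs aside, the median is 1.6 kcal/mol for a reaction energy's shift and 0.6 kcal/mol for a difference's change, and 1.0 kcal/mol bounds the change in eight pairs out of ten; a lower member can be named in electronic energy in 96 pairs: in free energy the same member is lower in 91, the other in none, and the call is too close in 5; this pair was itself counted. For a pair of the class that was not counted, the difference in electronic energy is kept as the estimate in free energy, with 1.0 kcal/mol either way covering eight cases out of ten; of the 96 ranked pairs the ranking survives in 91; one reaction energy alone shifts by 1.6 kcal/mol in the median, at least double the 0.6 kcal/mol of a difference; whether the harmonic treatment is right in itself, these counts do not say. The rule, applied to this pair, misses by 2.0 kcal/mol, outside the 1.0 kcal/mol allowed; and the isopropyl member keeps the lower reaction energy from electronic energy to free energy.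

How often such an estimate holds was counted on some computed cases of the class; for further cases it may hold less often.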